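`C[CH:1](N)[NH:7][CH:8]=O`

A: Start with the ring of atoms in which the bonds change: C1, H1, C8 and N7. At the saddle point these four reacting atoms form a ring. The reactant is `CC(N)NC=O`, with labels `C[CH:1](N)[NH:7][CH:8]=O`.

B: Read the connections for me.

A: C1 carries a methyl group, an amino group, H1 and N7. N7 is bonded to the formyl carbon C8. So H1 and C8 are both attached through the C1-N7 link.

B: And the changes?

A: C1-H1 breaks and C8-H1 forms, which passes the hydrogen from C1 to the formyl carbon. N7-C8 breaks, which releases `C=O`. C1-N7 rises to a double bond, and what remains is `[H]/N=C(/C)N`.

B: Four atoms, four bonds affected, two fragments from one molecule. Where was the geometry found?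

A: The saddle point and the minima on both sides were optimised at B3LYP-D3(BJ)/def2-SVP. Every other level is a single point on those geometries.

B: Then state the convention for the energies.

A: In this discussion, what follows is electronic energy at B3LYP-D3(BJ)/def2-SVP in the gas phase wherever nothing else is named, with each barrier counted from the minimum at the reactant end of the path.

B: How high is the barrier at the geometry's own level? What does each of the other levels make of it? And what does the reaction energy come to at each?

A: Barriers to begin with. The calculation gives a 64.3 kcal/mol barrier in electronic energy above the minimum at the reactant end of the path at B3LYP-D3(BJ)/def2-SVP in the gas phase.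

B: And with the dispersion term left out?

A: There the calculation gives a 65.1 kcal/mol barrier in electronic energy above the minimum at the reactant end of the path at B3LYP/def2-SVP//B3LYP-D3(BJ)/def2-SVP in the gas phase.

B: Next level.

A: The single points yield a 66.5 kcal/mol barrier in electronic energy above the minimum at the reactant end of the path at M06-2X/def2-TZVP//B3LYP-D3(BJ)/def2-SVP in the gas phase.

B: And the remaining one?

A: That calculation gives a 65.7 kcal/mol barrier in electronic energy above the minimum at the reactant end of the path at ωB97M-V/def2-TZVP//B3LYP-D3(BJ)/def2-SVP in the gas phase.

B: Now the reaction energies, same order.

A: The geometry's own level gives a reaction energy in electronic energy between the minima at the two ends of the path at B3LYP-D3(BJ)/def2-SVP in the gas phase that comes to 24.8 kcal/mol. Next comes a reaction energy in electronic energy between the minima at the two ends of the path at B3LYP/def2-SVP//B3LYP-D3(BJ)/def2-SVP in the gas phase that comes to 24.9 kcal/mol.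

B: And the two others?

A: One calculation gives a reaction energy in electronic energy between the minima at the two ends of the path at M06-2X/def2-TZVP//B3LYP-D3(BJ)/def2-SVP in the gas phase that comes to 23.9 kcal/mol. The other gives a reaction energy in electronic energy between the minima at the two ends of the path at ωB97M-V/def2-TZVP//B3LYP-D3(BJ)/def2-SVP in the gas phase that comes to 23.8 kcal/mol.

B: How far does the barrier move from level to level? Dispersion term to start.

A: At B3LYP-D3(BJ)/def2-SVP, in electronic energy, the D3(BJ) dispersion term moves the barrier, counted from the minimum at the reactant end of the path, by 0.8 kcal/mol, which counts as about the same.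

B: Then the two single-point levels.

A: Set against B3LYP-D3(BJ)/def2-SVP, M06-2X/def2-TZVP//B3LYP-D3(BJ)/def2-SVP raises the barrier, counted from the minimum at the reactant end of the path, by 2.2 kcal/mol, both in electronic energy in the gas phase.

B: And finally?

A: Set against B3LYP-D3(BJ)/def2-SVP, ωB97M-V/def2-TZVP//B3LYP-D3(BJ)/def2-SVP raises the barrier, counted from the minimum at the reactant end of the path, by 1.4 kcal/mol, both in electronic energy in the gas phase.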